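In `[N-:3]=[N+:8]=[O:9].C[C:1]#[C:7]c1cccc(F)c1>>C[c:1]1[n:3][n:8][o:9][c:7]1-c1cccc(F)c1`, the alkyne carbon C1 carries a methyl group and its partner C7 a meta-fluorophenyl ring, while the chain N3, N8, O9 ends in nitrogen on one side and oxygen on the other. Two bonds form, N3-C1 and O9-C7, and a five-membered ring closes. As drawn, from left to right, this step is a 1,3-dipolar cycloaddition of nitrous oxide to an alkyne.

How high should the climb be, and how far down should the step lead? The forecaster pictured nitrous oxide as a reluctant partner that would have to bend substantially. It reasoned that neither the methyl group nor the aryl ring would polarise the alkyne strongly enough to lower the barrier. The forecaster expected substitution on both carbons to raise that barrier somewhat. The forecaster reasoned that two new sigma bonds would replace two pi bonds, and that the step would run downhill. It expected the adjacent heteroatoms in the new ring and the partial loss of aryl conjugation to give back part of that gain.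

So how high is the saddle point? Unless something else is named, barriers are counted from the separated molecules and given in electronic energy, in the gas phase, at ωB97M-V/def2-TZVP//B3LYP-D3(BJ)/def2-SVP. The calculation gives a barrier that comes to 30.3 kcal/mol above the separated molecules, in electronic energy at ωB97M-V/def2-TZVP//B3LYP-D3(BJ)/def2-SVP in the gas phase. The blind forecast of 28.0 kcal/mol for the barrier in electronic energy above the separated molecules at ωB97M-V/def2-TZVP//B3LYP-D3(BJ)/def2-SVP in the gas phase proved 2.3 kcal/mol too low.

What does the kind of energy change? Zero-point energy leaves a barrier that comes to 30.9 kcal/mol above the separated molecules, in electronic energy with zero-point energy at ωB97M-V/def2-TZVP//B3LYP-D3(BJ)/def2-SVP in the gas phase. Enthalpy leaves a barrier that comes to 30.2 kcal/mol above the separated molecules, in enthalpy at ωB97M-V/def2-TZVP//B3LYP-D3(BJ)/def2-SVP in the gas phase. Free energy is the next question: at B3LYP-D3(BJ)/def2-SVP in the gas phase, free energy (harmonic, 1 atm) in place of electronic energy raises the barrier, counted from the separated molecules, by 12.4 kcal/mol. Beside that shift stands a barrier that comes to 42.7 kcal/mol above the separated molecules, in free energy (harmonic, 1 atm) at ωB97M-V/def2-TZVP//B3LYP-D3(BJ)/def2-SVP in the gas phase. Treating the low modes after Grimme leaves a barrier that comes to 42.5 kcal/mol above the separated molecules, in free energy (low modes after Grimme, 1 atm) at ωB97M-V/def2-TZVP//B3LYP-D3(BJ)/def2-SVP in the gas phase.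

The standard state of a free energy for dissolved molecules is the concentration to which every species is referred, by convention unit molarity in place of the unit pressure of a gas. On that footing the climb stands as a barrier that comes to 40.6 kcal/mol above the separated molecules, in free energy (low modes after Grimme, 1 M) at ωB97M-V/def2-TZVP//B3LYP-D3(BJ)/def2-SVP in the gas phase.

From where is the climb counted? The two partners also form a complex at the reactant end of the path, and this minimum is a zero of its own. From it the saddle point lies at a barrier that comes to 33.0 kcal/mol above the complex of the two partners, in electronic energy at ωB97M-V/def2-TZVP//B3LYP-D3(BJ)/def2-SVP in the gas phase. The same zero brings a barrier that comes to 35.5 kcal/mol above the complex of the two partners, in free energy (low modes after Grimme, 1 M) at ωB97M-V/def2-TZVP//B3LYP-D3(BJ)/def2-SVP in the gas phase.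

Where does the step lead? The path has a reaction energy of -41.7 kcal/mol between the minima at the two ends of the path, in electronic energy at ωB97M-V/def2-TZVP//B3LYP-D3(BJ)/def2-SVP in the gas phase. It also has a reaction energy of -39.5 kcal/mol between the minima at the two ends of the path, in electronic energy at B3LYP-D3(BJ)/def2-SVP in the gas phase. The two sides have a reaction energy of -44.4 kcal/mol between the separate, relaxed molecules of the two sides, in electronic energy at ωB97M-V/def2-TZVP//B3LYP-D3(BJ)/def2-SVP in the gas phase. The blind forecast of -33.0 kcal/mol for the reaction energy in electronic energy between the separate, relaxed molecules of the two sides at ωB97M-V/def2-TZVP//B3LYP-D3(BJ)/def2-SVP in the gas phase proved 11.4 kcal/mol too high.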